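The reaction as drawn is `[N-:2]=[N+:5]=[O:9].C1CC1[CH:4]=[CH2:7]>>C1CC1[C@@H:4]1[N:2]=[N:5][O:9][CH2:7]1`. In the three-atom chain of the first partner, N2 sits at one end with a formal negative charge, N5 stands in the middle with a formal positive charge, and O9 sits at the other end. N5 is doubly bonded to both of its neighbours. The second partner is an alkene whose double bond joins C4 and C7. C4 bears the cyclopropyl group and one hydrogen, while C7 is a methylene end with two hydrogens. The cyclopropyl group stands right next to the reacting double bond, and it appears with its ring intact on the right-hand side. In the drawn product N2 is bonded to C4, O9 is bonded to C7, and N5 links N2 and O9, so a ring closes through all of these atoms. That ring has five members, three of them heteroatoms and two of them carbons. Two bonds form, O9-C7 and N2-C4. O9-N5 drops to a single bond, and C7-C4 drops to a single bond. The formal charges on N2 and N5 are absent from the product, and C4 becomes a stereocentre.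

As drawn, from left to right, this step is a 1,3-dipolar cycloaddition of nitrous oxide to an alkene.

Two conventions apply to the path. What follows is electronic energy at B3LYP-D3(BJ)/def2-SVP in the gas phase, with each barrier counted from the complex of the two partners, wherever nothing else is named. The charges are IAO charges and the bond orders are of Wiberg's kind, in the IAO basis. The path runs in one stage.

The atom pairs to watch are O9 with C7 and N2 with C4. Once 5% of the stretch of the path in which the bonds change lies behind, the electronic energy at B3LYP-D3(BJ)/def2-SVP in the gas phase has come to 16.0 kcal/mol above the complex of the two partners; O9-C7 measures 2.42 Å (bond order 0.06), N2-C4 measures 2.44 Å (0.06).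

Where does the transition state lie? The transition state is reached at 47% of the stretch of the path in which the bonds change. How high does it stand? For this saddle point the calculation gives a barrier of 29.0 kcal/mol at B3LYP-D3(BJ)/def2-SVP in the gas phase, in electronic energy, above the complex of the two partners, set beside a barrier of 32.9 kcal/mol at ωB97M-V/def2-TZVP//B3LYP-D3(BJ)/def2-SVP in the gas phase, in electronic energy, above the complex of the two partners.

How far have the two forming bonds come at the transition state? At the transition state the two forming bonds stand, on average, at 42% of their change in bond order; under 40% counts as early and over 60% as late, so it is central; the per cent of the stretch measures something else, the place on the way.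

Beyond the transition state, the atoms to look at are again O9, C7, N2 and C4. Once 74% of the stretch of the path in which the bonds change lies behind, the electronic energy at B3LYP-D3(BJ)/def2-SVP in the gas phase has come to 19.8 kcal/mol above the complex of the two partners; O9-C7 measures 1.78 Å (bond order 0.68), N2-C4 measures 1.77 Å (0.74). The path goes on beyond the point at 74% of that stretch: the energy there is still 22.1 kcal/mol above the minimum at the product end of the path. The step comes with a reaction energy of -2.3 kcal/mol at B3LYP-D3(BJ)/def2-SVP in the gas phase, in electronic energy, between the minima at the two ends of the path.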